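`CCC/[C:8](C)=[S+:6]/[O-:5].CS[C:2]#[C:9]C`

The bonds change in a ring of five atoms, C8, S6, O5, C9 and C2, and the drawn reaction is where to read it off: `CCC/[C:8](C)=[S+:6]/[O-:5].CS[C:2]#[C:9]C>>CCC[C@@:8]1(C)[S:6][O:5][C:9](C)=[C:2]1SC`. As drawn, from left to right, this step is a 1,3-dipolar cycloaddition of a sulfine (a thiocarbonyl oxide) to an alkyne. This sulfine has two forms, and this step starts from the one with the larger group on carbon across from the oxygen; its barrier and reaction energy count from that form alone. Partner A is `CCC/[C:8](C)=[S+:6]/[O-:5]`, which bears O5, S6 and C8, and partner B is `C[C:9]#[C:2]SC`, which bears C2 and C9.

Start with what the drawing settles. Two bonds form, C8-C2 and O5-C9, and none is drawn as breaking. C8-S6 drops to a single bond, and the triple bond C2-C9 ends as a double bond. S6 and O5 stay joined. S6 is drawn with a positive formal charge and O5 with a negative one, and both are neutral in the product `CCC[C@@:8]1(C)[S:6][O:5][C:9](C)=[C:2]1SC`. C8 carries a methyl and a propyl group, C9 a methyl group, and C2 a sulfur bearing a methyl group. The two ends of the alkyne thus carry different groups, and the sulfine offers a carbon at one end and an oxygen at the other. Does that leave the two new bonds unequal at the saddle point? The drawing cannot say.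

A sceptic begins with distances. The optimised saddle point has C8-C2 at 2.32 Å and O5-C9 at 2.11 Å at the transition state. The finished ring has C8-C2 at 1.53 Å at the product end of the path and O5-C9 at 1.35 Å. Distances between different pairs of atoms are hard to compare, though, and a second measure is needed. Here the bond orders are of Wiberg's kind, in the IAO basis and the charges are IAO charges, at B3LYP-D3(BJ)/def2-SVP. The bond order of C8-C2 at the transition state, 0.29, and that of O5-C9, 0.30, are about the same. How far has each bond travelled? C8-C2 stands at 30% of its change in bond order at the transition state, and O5-C9 stands at 28% of its change in bond order. And the bonds already in place? At this point the structure has C8-S6 with a bond order of 1.32, C2-C9 with a bond order of 2.34 and S6-O5 with a bond order of 1.13. Where on the path does all this stand, and is there any intermediate to look for? The saddle point is early, and the path runs in one stage.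

Does either partner hand electrons to the other on the way up? The saddle point carries a net charge of 0.01 e on partner A at the transition state and a net charge of -0.01 e on partner B at the transition state. Which pair of frontier orbitals lies closer? The gap from the HOMO of partner B to the LUMO of partner A at B3LYP-D3(BJ)/def2-SVP, 4.1 eV, is smaller than the gap from the HOMO of partner A to the LUMO of partner B at B3LYP-D3(BJ)/def2-SVP, 6.5 eV.

Energies come next, and their terms need fixing: unless the sentence names something else, read every energy as electronic energy at ωB97M-V/def2-TZVP on geometries from B3LYP-D3(BJ)/def2-SVP in the gas phase and every barrier as measured from the separated molecules. What does it cost to bend each partner into shape? The electronic distortion energy of partner A at B3LYP-D3(BJ)/def2-SVP in the gas phase, 15.7 kcal/mol, is larger than that of partner B, 12.6 kcal/mol. What does contact between the bent partners bring? The calculation gives an electronic interaction energy of -16.8 kcal/mol between the two distorted partners at the transition state at B3LYP-D3(BJ)/def2-SVP in the gas phase. For these same structures there stands a barrier that comes to 11.6 kcal/mol above the separated molecules, in electronic energy at B3LYP-D3(BJ)/def2-SVP in the gas phase.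

How high is the step on the reference energies? The answer is a barrier that comes to 21.4 kcal/mol above the separated molecules, in electronic energy at ωB97M-V/def2-TZVP//B3LYP-D3(BJ)/def2-SVP in the gas phase. Where does the step end? Beyond the saddle point lies a reaction energy of -50.8 kcal/mol between the separate, relaxed molecules of the two sides, in electronic energy at ωB97M-V/def2-TZVP//B3LYP-D3(BJ)/def2-SVP in the gas phase.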